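Let us start with what the forecaster could see, and what was hidden. In view were the two structures, the list of bonds that change, the method and the medium. Hidden was every number of the calculation.

What do the structures show you? The reactant is `[H]/[N:3]=[C:2](\OC=O)[CH3:6]`. Here the methyl carbon C6 is bonded to C2, and C2 is doubly bonded to N3, which carries a hydrogen. C2 also holds the oxygen of the formate group. The product is `O=C[O+]=[C-:2][NH:3][CH3:6]`. Now the methyl group is attached to N3, and C2 keeps only two neighbours, N3 and the oxygen. So C6-N3 forms and C6-C2 breaks in the same step. The three reacting atoms C6, C2 and N3 make a ring of three atoms at the transition state.

How did the forecast run from there? The forecaster reasoned that a divalent carbon next to nitrogen and oxygen would still be costly compared with the starting imidate. It expected the barrier to stand above that cost. The forecaster argued that a methyl group should migrate poorly, because a bridging carbon could not use a spherical orbital. It reasoned that a good carbon-carbon bond would have to be given up for a bond to an atom that would already hold a lone pair. The forecaster thought that the formate group would give no help on the way forward. From the expected cost of the product, the forecaster inferred that the transition state would be late. The breaking bond should therefore be clearly stretched, and the forming bond should already be fairly short.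

Now to the calculation, and geometry comes ahead of energy. What does the path look like? The calculation finds that the path has a single stage. At the start it gives a C6-C2 distance of 1.50 Å at the reactant end of the path. For the three-membered arrangement it gives lengths of 1.81 Å for C6-N3 and 1.80 Å for C6-C2 at the transition state. You need one convention next: by bond order is meant the Wiberg bond order in the IAO basis, by charge the IAO charge, at B3LYP-D3(BJ)/def2-SVP. With it, the calculation gives C6-N3 with a bond order of 0.51 at the transition state and C6-C2 with a bond order of 0.55. As a single measure of progress, on average the two forming and breaking bonds stand at 49% of their change in bond order.

How high is the climb? You need the convention for energies as well: the level is ωB97M-V/def2-TZVP//B3LYP-D3(BJ)/def2-SVP in the gas phase and the energies are given in electronic energy, unless something else is named; a barrier is counted from the minimum at the reactant end of the path. The calculation gives a barrier of 90.1 kcal/mol in electronic energy above the minimum at the reactant end of the path at ωB97M-V/def2-TZVP//B3LYP-D3(BJ)/def2-SVP in the gas phase.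

Then the verdicts, one guess at a time. On the forming bond, the blind forecast of 1.80 Å for C6-N3 at the transition state came out 0.01 Å too short, which counts as a hit. On the breaking bond, the forecast of 1.95 Å for C6-C2 came out 0.15 Å too long, which counts as a hit. On the place of the transition state along the path, the blind forecast that the transition state would be late does not hold: this is a central transition state. On the height, the blind forecast of 78.0 kcal/mol for the barrier in electronic energy above the minimum at the reactant end of the path at ωB97M-V/def2-TZVP//B3LYP-D3(BJ)/def2-SVP in the gas phase came out 12.1 kcal/mol too low.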